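`Br[c:6]1[cH:5][cH:3]o[cH:1]1.C[C:4]([N+](=O)[O-])=[CH2:7]`

What does exchanging the bromo group on C6 of the furan for a methoxy group do to the cycloaddition with `[CH2:7]=[C:4](C)[N+](=O)[O-]`?

The two furans are `Br[c:6]1[cH:5][cH:3]o[cH:1]1` and `CO[c:6]1[cH:5][cH:3]o[cH:1]1`. In both, the varied group stands on C6, a ring carbon that forms no new bond and is bonded to C1, a furan carbon that does. C1 forms a new bond to C4, the alkene carbon that carries the nitro and methyl groups. At the other end of the furan, C3 forms a new bond to C7, the methylene end of the alkene. The ring oxygen stays bonded to C1 and C3.

From the structures, the forecaster reasoned that the barrier would depend mainly on how readily the furan can push electron density toward the alkene. A methoxy group on C6 should push density into the ring and should ease the forming bonds. The forecaster judged that bromine would be a much weaker donor and would also withdraw density inductively. It reasoned that joining C1 to C4 would blunt part of the methoxy advantage. The forecaster concluded that the methoxy member would have the lower barrier by a gap blunted in this way.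

The level is ωB97M-V/def2-TZVP//B3LYP-D3(BJ)/def2-SVP in the gas phase and the energies are given in electronic energy, unless something else is named; a barrier is counted from the separated molecules. On the direction of the change, the blind forecast that the methoxy member would have the lower barrier holds: the barrier in electronic energy above the separated molecules at ωB97M-V/def2-TZVP//B3LYP-D3(BJ)/def2-SVP in the gas phase for the bromo member, 19.0 kcal/mol, is higher than that for the methoxy member, 17.0 kcal/mol. The barrier in electronic energy above the separated molecules at ωB97M-V/def2-TZVP//B3LYP-D3(BJ)/def2-SVP in the gas phase of the methoxy member lies 2.0 kcal/mol below that of the bromo member. For the size of that gap, the blind forecast of 2.5 kcal/mol for the gap by which the methoxy member would lie below the other, both barriers taken in electronic energy above the separated molecules at ωB97M-V/def2-TZVP//B3LYP-D3(BJ)/def2-SVP in the gas phase, came out 0.5 kcal/mol too large, which counts as a hit.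

Each transition state is exo, and its reacting atoms form a ring of six atoms. The bonds to compare are C1-C4, at the carbon beside the varied group, and then C3-C7. The bond orders are of Wiberg's kind, in the IAO basis, at B3LYP-D3(BJ)/def2-SVP. C1-C4 at the transition state of the bromo member, 2.36 Å, is longer than C3-C7, 1.96 Å, and C3-C7 is further along than C1-C4 at the transition state of the bromo member. C3-C7 at the transition state of the methoxy member, 1.94 Å, is shorter than C1-C4, 2.38 Å, and C3-C7 is further along than C1-C4 at the transition state of the methoxy member. Side by side, the two members are about the same in the C3-C7 distance, the C1-C4 distance, the share of its change in bond order that C3-C7 has made and the share of its change in bond order that C1-C4 has made, all at the transition state. As for the position of the saddle point on the path, the transition state is central in both members.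

The step ends at the bridged products `C[C@:4]1([N+](=O)[O-])[CH2:7][C@@H:3]2[CH:5]=[C:6](Br)[C@H:1]1O2` and `CO[C:6]1=[CH:5][C@@H:3]2[CH2:7][C@@:4](C)([N+](=O)[O-])[C@H:1]1O2`, in which C5-C6 rises to a double bond and C4-C7, C1-C6 and C3-C5 drop to single bonds. The reaction energy in electronic energy between the separate, relaxed molecules of the two sides at ωB97M-V/def2-TZVP//B3LYP-D3(BJ)/def2-SVP in the gas phase for the bromo member, -17.3 kcal/mol, is higher than that for the methoxy member, -21.3 kcal/mol. For comparison, the barrier in electronic energy above the separated molecules at B3LYP-D3(BJ)/def2-SVP in the gas phase for the methoxy member, 12.3 kcal/mol, is lower than that for the bromo member, 14.5 kcal/mol.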